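The step as drawn is `C[C:6](CO)=[CH2:4].N#Cc1cccc([C:8](=[O:10])[O:3][OH:9])c1>>C[C@@:6]1(CO)[CH2:4][O:9]1.N#Cc1cccc([C:8]([OH:10])=[O:3])c1`. On the alkene, C6 carries a methyl group and a hydroxymethyl group, and C4 is a methylene end. In the peracid, O9 holds H9 and is joined to O3. O3 sits on C8, which also bears O10 and a benzene ring with a cyano group. As drawn, from left to right, this step is an epoxidation of an alkene by a peracid (the Prilezhaev reaction). Reading across the arrow, C4-O9 and C6-O9 form, O9-O3 and O9-H9 break, and H9-O10 forms. C4-C6 and C8-O10 drop to single bonds and O3-C8 rises to a double bond. The product `C[C@@]1(CO)CO1` holds a three-membered ring.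

How high is the climb, and which number do we mean by the barrier, when one saddle point can be quoted in several ways? To begin with a definite convention: here the level is ωB97M-V/def2-TZVP//B3LYP-D3(BJ)/def2-SVP in the gas phase, energies are told in electronic energy and a barrier is measured from the separated molecules, save where something else is named. The calculation places the saddle point at a barrier of 17.0 kcal/mol in electronic energy above the separated molecules at ωB97M-V/def2-TZVP//B3LYP-D3(BJ)/def2-SVP in the gas phase. Next comes a barrier of 17.0 kcal/mol in electronic energy with zero-point energy above the separated molecules at ωB97M-V/def2-TZVP//B3LYP-D3(BJ)/def2-SVP in the gas phase. Enthalpy gives a barrier of 16.9 kcal/mol in enthalpy above the separated molecules at ωB97M-V/def2-TZVP//B3LYP-D3(BJ)/def2-SVP in the gas phase.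

The free energy of activation is the difference in free energy between the saddle point and the starting molecules, the quantity that enters the rate of a step. The harmonic treatment gives a barrier of 28.4 kcal/mol in free energy (harmonic, 1 atm) above the separated molecules at ωB97M-V/def2-TZVP//B3LYP-D3(BJ)/def2-SVP in the gas phase. With the low modes handled after Grimme, the figure is a barrier of 30.1 kcal/mol in free energy (low modes after Grimme, 1 atm) above the separated molecules at ωB97M-V/def2-TZVP//B3LYP-D3(BJ)/def2-SVP in the gas phase. The standard state comes next, and the harmonic treatment now gives a barrier of 26.5 kcal/mol in free energy (harmonic, 1 M) above the separated molecules at ωB97M-V/def2-TZVP//B3LYP-D3(BJ)/def2-SVP in the gas phase. The Grimme treatment gives a barrier of 28.2 kcal/mol in free energy (low modes after Grimme, 1 M) above the separated molecules at ωB97M-V/def2-TZVP//B3LYP-D3(BJ)/def2-SVP in the gas phase.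

From where is the climb counted? The two molecules can also start as a complex. The same saddle point then carries a barrier of 24.0 kcal/mol in electronic energy above the complex of the two partners at ωB97M-V/def2-TZVP//B3LYP-D3(BJ)/def2-SVP in the gas phase. The free-energy count from that complex comes to a barrier of 23.8 kcal/mol in free energy (harmonic, 1 M) above the complex of the two partners at ωB97M-V/def2-TZVP//B3LYP-D3(BJ)/def2-SVP in the gas phase. Counted from the complex of the two partners the barrier in electronic energy at B3LYP-D3(BJ)/def2-SVP in the gas phase is 10.8 kcal/mol higher than counted from the separated molecules. One caution: in a basis of this size each partner borrows the other's basis functions once the two are close, which lowers the complex and the transition state by a few kcal/mol against the separated molecules (basis-set superposition).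

The step has a reaction energy of -62.5 kcal/mol in electronic energy between the minima at the two ends of the path at B3LYP-D3(BJ)/def2-SVP in the gas phase. The path shows a reaction energy of -61.8 kcal/mol in electronic energy between the minima at the two ends of the path at ωB97M-V/def2-TZVP//B3LYP-D3(BJ)/def2-SVP in the gas phase.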